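Start with the ring: at the saddle point of the step `CS(=O)(=O)[N:5]=[N+:9]=[N-:1].CCO[C:8](C)=[CH2:4]>>CCO[C@@:8]1(C)[N:1]=[N:9][N:5](S(C)(=O)=O)[CH2:4]1`, the reacting atoms form a ring of five atoms, N5, N9 and N1 from the azide chain, C8 and C4 from the alkene. What exactly has to change in that ring? Read the two sides with care. In `CS(=O)(=O)[N:5]=[N+:9]=[N-:1]` the methylsulfonyl group stands on N5, and N1 is the open end of the chain. In `[CH2:4]=[C:8](C)OCC` an ethoxy group and a methyl group stand on C8, and C4 is a methylene end. Two bonds form, N5-C4 and N1-C8. C4-C8 drops to a single bond, and so does N5-N9. The product `CCO[C@:8]1(C)[CH2:4][N:5](S(C)(=O)=O)[N:9]=[N:1]1` holds a five-membered ring with a double bond between N1 and N9.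

The step drawn here, read from left to right, is a 1,3-dipolar cycloaddition of an azide to an alkene.

Two questions are open. How high is the saddle point, and how much of that number belongs to the level chosen? The saddle point and the minima on both sides were optimised at B3LYP-D3(BJ)/def2-SVP, and each other level here is a single point on those geometries. What follows is electronic energy at B3LYP-D3(BJ)/def2-SVP in the gas phase, with each barrier counted from the separated molecules, wherever nothing else is named. For this step the calculation finds an 18.6 kcal/mol barrier in electronic energy above the separated molecules at B3LYP-D3(BJ)/def2-SVP in the gas phase. And what separates the two sides? The step has a reaction energy of -25.7 kcal/mol in electronic energy between the separate, relaxed molecules of the two sides at B3LYP-D3(BJ)/def2-SVP in the gas phase.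

A sceptic changes one thing at a time. Keep the basis set and change the functional: what stands there? On the same geometries the calculation gives a 19.6 kcal/mol barrier in electronic energy above the separated molecules at PBE0-D3(BJ)/def2-SVP//B3LYP-D3(BJ)/def2-SVP in the gas phase. For the two sides it gives a reaction energy of -32.5 kcal/mol in electronic energy between the separate, relaxed molecules of the two sides at PBE0-D3(BJ)/def2-SVP//B3LYP-D3(BJ)/def2-SVP in the gas phase.

Now change the functional and the basis set at once. What appears then? Single points on those geometries yield a 23.9 kcal/mol barrier in electronic energy above the separated molecules at ωB97X-D/6-311+G(d,p)//B3LYP-D3(BJ)/def2-SVP in the gas phase. Between the two sides lies a reaction energy of -29.2 kcal/mol in electronic energy between the separate, relaxed molecules of the two sides at ωB97X-D/6-311+G(d,p)//B3LYP-D3(BJ)/def2-SVP in the gas phase. How large is the shift against the level of the geometry? From B3LYP-D3(BJ)/def2-SVP to ωB97X-D/6-311+G(d,p)//B3LYP-D3(BJ)/def2-SVP the barrier, counted from the separated molecules, rises by 5.3 kcal/mol; both barriers are in electronic energy in the gas phase.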